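In `CC(C)[CH2:6][N+:5]#[C-:8]>>CC(C)[CH2:6][C:8]#[N:5]` you have to make C6-C8 and break C6-N5.

As drawn, from left to right, this step is a rearrangement of an isocyanide to a nitrile.

What do you have on the left? The isocyanide `[C-:8]#[N+:5][CH2:6]C(C)C`. Start at the reacting end. C8 is a terminal carbon with a formal negative charge, and it carries no other group: its sole neighbour is N5, held by a triple bond. N5 has the formal positive charge, and it has two neighbours, C8 and C6. C6 is a methylene carbon with two hydrogens, and its remaining neighbour is a branched carbon bearing one hydrogen and two methyl groups. An isopropyl group therefore sits on C6, right next to the reacting nitrogen, and the three reacting atoms carry no other substituent.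

And what do you have on the right? The nitrile `CC(C)[CH2:6][C:8]#[N:5]`. The formal charges are gone. C8 now has two neighbours, C6 and N5, and N5 is the terminal atom, joined to C8 alone by a triple bond. C6 still has its two hydrogens and its isopropyl group.

What has changed between the two drawings? Count the atoms on each side: five carbons, one nitrogen and nine hydrogens, with none entering and none leaving. A triple bond joins N5 and C8 on both sides of the arrow, and the drawing gives that connection no change. The change lies at C6, which is bound to N5 on the left and to C8 on the right. C6-N5 breaks and C6-C8 forms in the same step. You can follow the whole event with three atoms: C6, N5 and C8.

Where between these two structures does the saddle point lie, and how far have C6-C8 and C6-N5 come there?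

How far a bond has come means the share that it has made of its change in Wiberg bond order between the path's two ends; energies are electronic, at B3LYP-D3(BJ)/def2-SVP, in the gas phase, counted from the minimum at the reactant end of the path. 44.1 kcal/mol up to the saddle point, -20.0 kcal/mol from end to end of the path. At the saddle point C6-C8 measures 1.82 Å (bond order 0.53) and C6-N5 measures 1.87 Å (bond order 0.44). On the mean the two forming and breaking bonds have come 53% of their way at the saddle point; the 195 steps of its class computed alike show a median of 61%, eight of ten between 53% and 62%: this step lies at the lower edge of that span, within a point of its end. Beside two other classes computed alike, from the most downhill on, each with its median reaction energy and the median of how far the bonds have come at its saddle points: 78 steps of the kind a Diels-Alder reaction with an alkyne as the dienophile: -54.9 kcal/mol, 29%; this step's own class, 195 steps: -19.3 kcal/mol, 61%; 333 steps of the kind a cheletropic loss of carbon monoxide from a cyclic ketone to a diene: +28.4 kcal/mol, 58%. In this step's class the bonds have come within 8 points of the class's median in eight of ten or more of the steps: so much to allow for on a next step of the class.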